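Look at the reacting atoms in `CCC[C:1](=[O:3])[N:6](C)[SiH3:4]>>CCC/[C:1]([O:3][SiH3:4])=[N:6]\C`. C1 is the carbonyl carbon of an amide, and it bears a propyl chain, an unbranched run of three carbons joined to C1 through a methylene group. O3 is the carbonyl oxygen, doubly bonded to C1 and bonded to nothing else. N6 is the amide nitrogen, and it has three neighbours: C1, a methyl group and the silicon atom Si4. Si4 carries three hydrogens and has N6 as its one other partner, so the silyl group bears no substituent beyond those hydrogens. Neither the nitrogen nor the oxygen carries a hydrogen, and no atom in the drawing has a formal charge.

The step drawn here, read from left to right, is a 1,3-shift of a silyl group from nitrogen to oxygen.

One molecule stands on the left and one on the right, with the same atoms in each, so the product is an isomer of the reactant. The atoms N6, C1 and O3 make up the chain across which the silyl group moves: Si4 starts on one end of that chain and finishes on the other, with C1 in the middle. Si4-O3 forms, and this gives O3 a second single bond. Si4-N6 breaks, and this leaves N6 with two neighbours, C1 and the methyl carbon. The bonds of the middle carbon change in the same step: N6-C1 rises to a double bond, and C1-O3 drops to a single bond. C1 keeps its three neighbours in the product, the propyl chain, O3 and N6, and its double bond now goes to N6. Si4 keeps its three hydrogens, and its partner on the right is O3. The propyl chain and the methyl group are drawn alike on both sides, and none of their bonds is among those that form or break.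

How far a bond has come means the share that it has made of its change in Wiberg bond order between the path's two ends; energies are electronic, at B3LYP-D3(BJ)/def2-SVP, in the gas phase, counted from the minimum at the reactant end of the path. 13.8 kcal/mol is the barrier, +5.9 kcal/mol the reaction energy. At the saddle point Si4-O3 measures 1.93 Å (bond order 0.46) and Si4-N6 measures 2.02 Å (bond order 0.47). There the two forming and breaking bonds have come 53% of their way on the mean; in its class, 162 steps computed alike, the median is 52% and eight of ten lie between 48% and 54%: this step lies at the upper edge of that span, within a point of its end. Cut in two at their median reaction energy, +4.6 kcal/mol, these steps part so: the less uphill half has its saddle points at a median of 50%, the other half at 53%: 3 points apart, the less uphill half the less far along, but step by step the tie is weak (a correlation of +0.47 between reaction energy and progress; under +0.50): in this class the two halves do not part clearly; this step is of the more uphill half. Three classes computed alike, in the order of their median reaction energies, each with that median and with the median of how far the bonds have come at its saddle points: a 1,3-dipolar cycloaddition of a nitrile oxide to an alkyne, 158 steps: -76.0 kcal/mol, 18%; a 1,3-dipolar cycloaddition of a nitrone to a nitrile, 68 steps: -16.6 kcal/mol, 40%; this step's class, 162 steps: +4.6 kcal/mol, 52%. On a next step of this step's class allow for 4 points to either side of the class's median: eight of ten or more of its steps lie within that.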